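The question is which bonds the step `C/[N+:6]([CH2-:4])=[CH:9]/C#N.CC(=O)[C:3]#[CH:7]>>CC(=O)[C:3]1=[CH:7][CH2:4][N:6](C)[C@@H:9]1C#N` makes at its labelled atoms, and where this step stands in its class.

On the left, `C/[N+:6]([CH2-:4])=[CH:9]/C#N` has N6 carrying a methyl group, the methylene end C4 and a double bond to C9, and C9 carries one hydrogen and the cyano group. N6 bears the formal plus charge and C4 the formal minus charge. The partner `CC(=O)[C:3]#[CH:7]` is a ketone whose acetyl group sits on C3, one end of the triple bond C3-C7, and the other end, C7, carries one hydrogen.

As drawn, from left to right, this step is a 1,3-dipolar cycloaddition of an azomethine ylide to an alkyne.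

On the right stands `CC(=O)[C:3]1=[CH:7][CH2:4][N:6](C)[C@@H:9]1C#N`, a neutral molecule with a ring of five atoms. C9-C3 forms between the carbon with the cyano group and the carbon with the acetyl group. C4-C7 forms between the methylene end and the carbon with the hydrogen. Two bonds form and none breaks as drawn. C3-C7 drops to a double bond. The double bond from N6 to C9 is drawn single on the right, and the formal charges are gone. C9, bonded to hydrogen, the cyano group, N6 and C3, is a stereocentre drawn with one configuration.

All energies are electronic energies in the gas phase; the geometries come from B3LYP-D3(BJ)/def2-SVP and stay the same at both levels; a reaction energy is the difference between the separate, relaxed molecules of the two sides. This step's reaction energy reads -70.8 kcal/mol at B3LYP/def2-SVP and -78.1 kcal/mol at B3LYP-D3(BJ)/def2-SVP: the reaction energy shifts by -7.3 kcal/mol. Over 482 counted steps of this class, the median shift is -7.4 kcal/mol and eight of ten fall between -9.2 kcal/mol and -6.0 kcal/mol; this step, one of those counted, lies inside that span. On a further step of the class, the estimate of the reaction energy at B3LYP-D3(BJ)/def2-SVP is the value at B3LYP/def2-SVP less 7.4 kcal/mol; 1.8 kcal/mol is the margin, that span's farthest reach from its median; the margin is on the shift between the two levels alone, not on how accurate either level is. Applied to this step, the rule turns -70.8 kcal/mol into -78.2 kcal/mol (less 7.4 kcal/mol); at B3LYP-D3(BJ)/def2-SVP the calculation gives -78.1 kcal/mol; the two values lie 0.1 kcal/mol apart, inside the margin.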